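`C[Si](C)(C)C/[C:5](=[N:3]\C)[C:1](C)=[N+:4]=[N-:6]`

C5 carries a trimethylsilylmethyl group, with a methylene between C5 and the silicon atom, and stands in a double bond to N3, which bears a methyl group. Next to C5 sits C1, which carries a methyl group of its own and the diazo unit. N4 is the nitrogen bonded to C1 and holds the formal positive charge; N6 is the outer nitrogen and holds the formal negative charge. The reaction as drawn is `C[Si](C)(C)C/[C:5](=[N:3]\C)[C:1](C)=[N+:4]=[N-:6]>>C[Si](C)(C)C[c:5]1[n:3](C)[n:6][n:4][c:1]1C`. The step drawn here, read from left to right, is a ring closure of an alpha-diazoimine to a 1,2,3-triazole.

The reactant has an open chain that runs N3, C5, C1, N4, N6, so its two ends are N3 and N6. N3-N6 forms, and that is the one new bond. The product holds a five-membered ring of three nitrogen atoms and two carbon atoms. Its members are C1, C5, N3, N6 and N4. In the ring as drawn, N3-C5 and C1-N4 drop to single bonds and C5-C1 gains double-bond character. The product as drawn has no formal charges. No atom leaves, and the side groups stay on the atoms that carried them in the reactant.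

Throughout, the level is B3LYP-D3(BJ)/def2-SVP in the gas phase and the energies are given in electronic energy, unless something else is named; a barrier is counted from the minimum at the reactant end of the path. In the same way, the bond orders are of Wiberg's kind, in the IAO basis.

Where does the transition state lie? The transition state comes at 23% of the stretch of the path in which the bonds change. Judged by how far the bond changes have come, the transition state is early.

How many stages does the path pass through? The path has a single stage.

How far apart are N3 and N6 at the next place to look? 24% into the stretch of the path in which the bonds change, the electronic energy at B3LYP-D3(BJ)/def2-SVP in the gas phase stands at 5.0 kcal/mol above the minimum at the reactant end of the path; N3-N6 is 2.35 Å long (bond order 0.26).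

How high is the barrier of this step? The climb comes to a 5.0 kcal/mol barrier in electronic energy above the minimum at the reactant end of the path at B3LYP-D3(BJ)/def2-SVP in the gas phase. Beside it stands a 7.0 kcal/mol barrier in electronic energy above the minimum at the reactant end of the path at ωB97M-V/def2-TZVP//B3LYP-D3(BJ)/def2-SVP in the gas phase.

The atoms to follow from here on are again N3 and N6. At what position on the stretch has the bond between them gone half of its way? N3-N6 is half changed at 61% of the stretch of the path in which the bonds change.

What length does N3-N6 reach in the closing part of the stretch? 98% into the stretch of the path in which the bonds change, the electronic energy at B3LYP-D3(BJ)/def2-SVP in the gas phase stands at 21.6 kcal/mol below the minimum at the reactant end of the path; N3-N6 is 1.43 Å long (bond order 1.14).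

The point at 98% of that stretch is not the path's end: its energy stands 6.5 kcal/mol above the minimum at the product end of the path. The step as a whole carries a -28.1 kcal/mol reaction energy in electronic energy between the minima at the two ends of the path at B3LYP-D3(BJ)/def2-SVP in the gas phase.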